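At the reactant end of the path every bond is still as drawn in the two molecules: `CC[CH:4]=[N+:8]=[N-:3].CCN(C)[C:6]#[N:1]>>CCN(C)[C:6]1=[N:1][N:3]=[N:8][C@@H:4]1CC`. The step drawn here, read from left to right, is a 1,3-dipolar cycloaddition of a diazo compound to a nitrile.

The diazo compound, `CC[CH:4]=[N+:8]=[N-:3]`, offers a chain of three reacting atoms: C4, N8 and N3. C4 is a carbon bearing one hydrogen and an ethyl group. It is double-bonded to N8, the central nitrogen, which carries the formal positive charge. N8 is double-bonded in turn to N3, the terminal nitrogen, which carries the formal negative charge. The nitrile, `CCN(C)[C:6]#[N:1]`, offers two reacting atoms, C6 and N1, joined by a triple bond. C6 bears one further substituent, an amino nitrogen, and that nitrogen carries an ethyl group and a methyl group. N1 is the terminal atom of the nitrile and bears nothing else. C4 and C6 are therefore the two reacting carbons, and each has a substituent beyond the reacting atoms: the ethyl group on C4, the amino group on C6.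

Two new bonds join the molecules. C4-C6 forms between the substituted carbon of the diazo compound and the nitrile carbon. N3-N1 forms between the terminal nitrogen of the diazo compound and the nitrile nitrogen. The two ends of the three-atom chain thus add across the two atoms of the nitrile. In the same step C4-N8 drops to a single bond and C6-N1 drops to a double bond. N8-N3 is drawn as a double bond on both sides of the arrow. All atoms of both molecules remain in the product.

That product, `CC[C@H:4]1[N:8]=[N:3][N:1]=[C:6]1N(C)CC`, contains a ring of five atoms. Going round it, C6 is double-bonded to N1, N1 is singly bonded to N3, N3 is double-bonded to N8, N8 is singly bonded to C4, and C4 is singly bonded to C6. The amino group stays on C6, outside the ring. C4 now bears its hydrogen, its ethyl group, N8 and C6, and it is drawn as a stereocentre. The ethyl and amino groups stand on neighbouring ring atoms.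

A path was followed from the saddle point down to both of these ends. At the saddle point the reacting atoms C4, C6, N1, N3 and N8 form a ring of five atoms.

Energies are electronic, at B3LYP-D3(BJ)/def2-SVP in the gas phase, counted from the complex of the two partners; how far a bond has come means the share made of its change in Wiberg bond order between the path's two ends. The step has a barrier of 23.6 kcal/mol and a reaction energy of -18.4 kcal/mol. The saddle point has C4-C6 at 2.08 Å (bond order 0.38) and N3-N1 at 2.34 Å (bond order 0.25). On the mean the two forming bonds have come 31% of their way at the saddle point; the 53 steps of its class computed alike show a median of 33%, eight of ten between 28% and 37%: this step lies inside that span. Up to a reaction energy of -10.0 kcal/mol, their median, these steps make up the more downhill half, with saddle points at a median of 31%; the other half at 36%: in this class the bonds have come less far at the saddle points of the more downhill steps; this step is of the more downhill half. Beside two other classes computed alike, from the most downhill on, each with its median reaction energy and the median of how far the bonds have come at its saddle points: a Diels-Alder reaction, 3,898 steps: -35.0 kcal/mol, 35%; a 1,3-dipolar cycloaddition of a diazo compound to an alkene, 675 steps: -23.3 kcal/mol, 34%; this step's class, 53 steps: -10.0 kcal/mol, 33%. Over the steps of this step's class the bond in C4-C6's place is the further along at the saddle point in 55 of every 100, the one in N3-N1's place in 0; in 45 the two are level or no call can be made; in this step C4-C6 is the further along. Within 5 points of the median of this step's class: there lie eight of ten or more of its steps, and so much a next step of the class has to allow for; less far the more downhill that next step is. At the more reliable ωB97M-V/def2-TZVP the median reaction energy for the 1,3-dipolar cycloaddition of a diazo compound to an alkene would be about -31 kcal/mol in place of -23.3 kcal/mol.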